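Which bonds have to be made and broken here, and between which labelled atoms? Read them off the reaction: `O=c1o[cH:1][cH:5][cH:9][cH:8]1.C[C:3](C)=[CH:2]C#N>>C[C:3]1(C)[C@H:8]2C(=O)O[C@H:1]([CH:5]=[CH:9]2)[C@@H:2]1C#N`. The step drawn here, read from left to right, is a Diels-Alder reaction of a 2-pyrone with an alkene.

Take the pyrone. It is a six-membered ring of five carbons and one oxygen, running from the unlabelled carbonyl carbon through the ring oxygen to C1, C5, C9 and C8, and back to the carbonyl carbon. C1 stands next to the ring oxygen, C8 stands next to the carbonyl carbon, and each of the four labelled carbons bears one hydrogen. What about the partner? It is a short chain with one double bond, C3-C2. C3 bears two methyl groups, and C2 bears one hydrogen and the cyano group.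

Which atoms meet? Two bonds form, C8-C3 and C1-C2. You can see what that places where: the carbon with the two methyl groups joins the ring carbon next to the carbonyl carbon, and the carbon with the cyano group joins the ring carbon next to the ring oxygen. Does anything break? As drawn, no bond breaks, and the rest is a change of bond order. Write the pyrone with alternating bonds and you have double bonds at C5-C1 and C8-C9, with C9-C5 single between them. C5-C1 drops to a single bond, and so does C8-C9. C9-C5 rises to a double bond. C3-C2 drops to a single bond.

What is new in the product? A six-membered carbon ring, C1, C2, C3, C8, C9 and C5, now spans the old ring, and C1 and C8 are its bridgeheads. C1 now bears C2 beside the ring oxygen, and C8 bears C3 beside the carbonyl carbon.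

Both barriers count from the separated molecules, at B3LYP-D3(BJ)/def2-SVP, with geometries and harmonic frequencies of that level, as ideal gases at 298.15 K and 1 atm each; in this class two molecules meet at the saddle point. The Gibbs free energy of activation is the electronic barrier plus the changes in zero-point energy and thermal enthalpy, plus the entropy term, which is minus the temperature times the change in entropy. 18.7 kcal/mol in electronic energy, 34.3 kcal/mol in free energy: a correction of +15.6 kcal/mol. Two molecules become one unit at the saddle point, so free motion turns into vibration: the entropy term alone comes to +14.9 kcal/mol. 34 reactions of the class are counted: their median correction is +15.5 kcal/mol, and four of five run from +14.8 kcal/mol to +16.1 kcal/mol; here it lies inside that range. What to try on a further reaction of the class: add 15.5 kcal/mol, allow a margin of 0.7 kcal/mol; at least four cases in five stayed inside that. 18.7 kcal/mol plus 15.5 kcal/mol makes 34.2 kcal/mol; computed: 34.3 kcal/mol; the gap, 0.1 kcal/mol, lies inside the margin.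

How often such an estimate holds was counted on some computed cases of the class; for further cases it may hold less often.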